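`Cn1cn[cH:4][cH:5]1`

Student: How high is the barrier for moving the hydrogen from C4 to C5 in this N-methylimidazole ring, and what does the transition state look like?

The forecaster thought at once of a hydrogen shift between two neighbouring ring carbons. Let me set out what the drawing shows and then return to that reasoning. The reactant is `Cn1cn[cH:4][cH:5]1`, a five-membered ring with two nitrogens, one of them bearing a methyl group. In the product, `CN1C=[N+]=[C-:4][CH2:5]1`, C5 carries two hydrogens and C4 carries none. The C4-H4 bond breaks and the C5-H4 bond forms. H4, C4 and C5 make up a ring of three atoms at the transition state.

The forecaster reasoned that the product gives up the stabilisation of the conjugated ring. It thought that the nitrogen lone pair next to C4 would repay only a part of this by donating into the empty orbital on the divalent carbon. The step should therefore cost a great deal of energy, in the forecaster's view. From that the forecaster inferred that the transition state would lie late on the path and would look like the product.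

On the geometry, the forecaster pictured H4 bridging the two carbons in a tight three-centre arrangement. It reasoned that the short distance between the ring carbons would keep both partial bonds only moderately stretched. The forecaster expected the forming bond to be the longer of the two, since the hydrogen would have to leave the ring plane to reach its new site on C5. For the barrier the forecaster combined the cost of reaching the product with the intrinsic cost of the three-centre bridge, and it expected a high value above the reaction energy.

Now to what the calculation gives, beginning with geometry. The starting ring has a C4-H4 distance of 1.09 Å at the reactant end of the path, and the finished methylene group has a C5-H4 distance of 1.10 Å at the product end of the path. Between them the saddle point shows C5-H4 at 1.25 Å and C4-H4 at 1.41 Å at the transition state. The forecaster's guess that the forming bond would be the longer of the two at the saddle point does not hold. The calculation finds a single imaginary frequency of 1046i cm-1 there, and the path has a single stage.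

To say how the bonding stands at that point we need a convention: charges are IAO charges and bond orders are Wiberg bond orders in the IAO basis, at B3LYP-D3(BJ)/def2-SVP. The calculation gives a C5-H4 bond order of 0.54 at the transition state and a C4-H4 bond order of 0.36. As a measure of position on the path, the two forming and breaking bonds have made 62% of their change in bond order on average. The charges are worth a look as well. The calculation puts -0.08 e on C4 at the reactant end of the path and -0.23 e on C4 at the transition state. For the migrating atom it gives 0.14 e on H4 at the reactant end of the path and 0.23 e on H4 at the transition state.

Your question about the height needs a convention too: the level is ωB97M-V/def2-TZVP//B3LYP-D3(BJ)/def2-SVP in the gas phase and the energies are given in electronic energy, unless something else is named; a barrier is counted from the minimum at the reactant end of the path. The calculation gives a barrier of 78.6 kcal/mol in electronic energy above the minimum at the reactant end of the path at ωB97M-V/def2-TZVP//B3LYP-D3(BJ)/def2-SVP in the gas phase. For the step as a whole it gives a reaction energy of 67.5 kcal/mol in electronic energy between the minima at the two ends of the path at ωB97M-V/def2-TZVP//B3LYP-D3(BJ)/def2-SVP in the gas phase.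

That leaves the forecast to be checked item by item. On the height: the blind forecast of 74.0 kcal/mol for the barrier in electronic energy above the minimum at the reactant end of the path at ωB97M-V/def2-TZVP//B3LYP-D3(BJ)/def2-SVP in the gas phase came out 4.6 kcal/mol too low. On the forming bond: the blind forecast of 1.38 Å for C5-H4 at the transition state came out 0.13 Å too long, which counts as a hit. On the breaking bond: the forecast of 1.32 Å for C4-H4 came out 0.09 Å too short, which counts as a hit. On the place of the saddle point along the path: the blind forecast that the transition state would be late holds: this is a late transition state.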